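What happens to the atoms in `C[B-:5](C)([CH2:7][CH:2]=[CH2:9])[NH+:3]=[CH2:1]>>C[B:5](C)[NH:3][CH2:1][CH2:9][CH:2]=[CH2:7]`, and how high is its barrier?

The bond to be made is C9-C1, and the bond to be broken is C7-B5. The step drawn here, read from left to right, is a transfer of the allyl group from boron to the imine carbon within the adduct of an allylborane with an imine, over a ring of six, giving an aminoborane. In the reactant, B5 bears two methyl groups, the allyl chain through C7, and N3, and it carries the formal negative charge. N3 bears one hydrogen and the formal positive charge, and a double bond joins it to C1, a methylene end. In the chain, C7 is a methylene joined to C2, and C2 is double-bonded to the methylene end C9. The product has no formal charges. C2-C7 rises to a double bond, C9-C2 drops to a single bond, and N3-C1 drops to a single bond. In the product, B5 has three bonds, to its two methyl groups and N3, and the chain runs from N3 through C1, C9 and C2 to the methylene end C7.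

Every structure stays as optimised in the gas phase; a solvent model changes the energy alone; each barrier stands above the reactant at its lowest located minimum; the barriers told here are electronic energies, all at B3LYP-D3(BJ)/def2-SVP. For this step a barrier of 2.0 kcal/mol in the gas phase stands beside one of 3.7 kcal/mol in a conductor-like polarizable continuum model of acetonitrile, a shift of +1.7 kcal/mol with the change of medium. Looking at all 81 counted steps of this class, a median shift of +2.1 kcal/mol is found, and a span of +0.9 kcal/mol to +3.2 kcal/mol for eight of ten; this step is one of the counted; it lies within that span. Turning to a further step of this class, add 2.1 kcal/mol to the value in the gas phase, and the result estimates that step's barrier in the conductor-like model of acetonitrile; the margin on that is 1.2 kcal/mol, the span's greatest distance from the median; what the margin covers is the shift's spread among the counted steps, not a model's error; with 1.2 kcal/mol of margin on 2.1 kcal/mol, eight cases of ten share the sign of the shift, while its size runs from +0.9 kcal/mol to +3.2 kcal/mol. With this step's own numbers the rule reads 2.0 kcal/mol plus 2.1 kcal/mol, or 4.1 kcal/mol, and the calculation in the conductor-like model of acetonitrile has 3.7 kcal/mol; the gap, 0.4 kcal/mol, lies inside the margin; without the 2.1 kcal/mol of the rule the gap is 1.7 kcal/mol.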